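`Cl[C:9]([CH:1]=[CH2:4])=[CH2:8].c1cncc(C[CH:3]=[O:5])c1`

What does exchanging the chlorine on C9 for fluorine do to the barrier of this ring closure between a halogenated diene and an aldehyde? The chloro member is drawn as `Cl[C:9]([CH:1]=[CH2:4])=[CH2:8].c1cncc(C[CH:3]=[O:5])c1>>Cl[C:9]1=[CH:1][CH2:4][C@H:3](Cc2cccnc2)[O:5][CH2:8]1`, and the fluoro member has `[CH2:4]=[CH:1][C:9](=[CH2:8])F` in place of `[CH2:4]=[CH:1][C:9](=[CH2:8])Cl`. The aldehyde `[O:5]=[CH:3]Cc1cccnc1` carries its pyridylmethyl group on C3, the carbonyl carbon. The halogen sits on C9, an atom that takes up no new bond to the partner. C9 stands next to C8, and C8-O5 forms at that end of the diene, while C4-C3 forms at the other end. Across the step, C3-O5, C1-C4 and C8-C9 drop to single bonds and C1-C9 rises to a double bond. The product holds a ring of six atoms: C9, C1, C4, C3, O5 and C8.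

From the structures the forecaster reasoned that fluorine would pull electron density strongly through the bonds and deactivate the diene toward the carbonyl carbon. Fluorine's lone-pair donation was thought to enrich mainly C8, the wrong terminus for a carbonyl carbon bound for C4. Chlorine should withdraw less, and its softer, larger atom should accommodate partial positive charge spread over C1, C9 and C8. The forecaster concluded that the chloro diene would have the lower barrier and guessed a size for the gap.

The setting, unless another is named: electronic energy, ωB97M-V/def2-TZVP//B3LYP-D3(BJ)/def2-SVP, the gas phase, with a barrier measured from the separated molecules. Now the order of the two members. The blind forecast that the chloro member would have the lower barrier holds: the barrier in electronic energy above the separated molecules at ωB97M-V/def2-TZVP//B3LYP-D3(BJ)/def2-SVP in the gas phase for the fluoro member, 27.7 kcal/mol, is higher than that for the chloro member, 25.0 kcal/mol. The blind forecast of 1.5 kcal/mol for the gap by which the chloro member would lie below the other, both barriers taken in electronic energy above the separated molecules at ωB97M-V/def2-TZVP//B3LYP-D3(BJ)/def2-SVP in the gas phase, came out 1.2 kcal/mol too small, which counts as a hit. In the calculation, the barrier in electronic energy above the separated molecules at ωB97M-V/def2-TZVP//B3LYP-D3(BJ)/def2-SVP in the gas phase of the fluoro member lies 2.7 kcal/mol above that of the chloro member.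

The transition states come next, beginning with the forming bond at C8, the neighbour of the changed atom, and then the one at C4. The chloro member shows C4-C3 at 2.05 Å and C8-O5 at 2.03 Å at the transition state of the chloro member. The fluoro member shows C4-C3 at 2.01 Å and C8-O5 at 2.04 Å at the transition state of the fluoro member. The bond orders are of Wiberg's kind, in the IAO basis, at B3LYP-D3(BJ)/def2-SVP. The two members are about the same in the C8-O5 distance, the mean share of their change in bond order that the two forming bonds have made and the synchronicity, all at the transition state. For the bond at the far end of the diene from C8, C4-C3 at the transition state of the fluoro member, 2.01 Å, is shorter than that bond at the transition state of the chloro member, 2.05 Å. The transition state is central in both members.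

The step ends at the ring products `ClC1=CC[C@H](Cc2cccnc2)OC1` and `FC1=CC[C@H](Cc2cccnc2)OC1`. The reaction energy in electronic energy between the separate, relaxed molecules of the two sides at ωB97M-V/def2-TZVP//B3LYP-D3(BJ)/def2-SVP in the gas phase for the chloro member, -29.7 kcal/mol, is lower than that for the fluoro member, -27.6 kcal/mol. One further comparison closes the answer: the barrier in electronic energy above the separated molecules at B3LYP-D3(BJ)/def2-SVP in the gas phase for the fluoro member, 21.9 kcal/mol, is higher than that for the chloro member, 17.4 kcal/mol.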